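Which bonds have to change when the substrate meets the cyclohexanone proline enamine, and how high is the barrier to that change?

The reaction as drawn is `O1[C@@H](C(=C)C)Cc2cc(ccc12)/[CH:10]=[N:9]/c1ccc(F)cc1.[CH:5]1=[C:3](CCCC1)[N:8]1[C@H]([C:7]([OH:6])=O)CCC1>>c12ccc([C@H:10]([C@H:5]3/[C:3](CCCC3)=[N+:8]3/[C@H]([C:7]([O-:6])=O)CCC3)[NH:9]c3ccc(F)cc3)cc2C[C@@H](O1)C(=C)C`

As drawn, the step is an addition of a proline enamine to an imine.

The substrate holds a benzene ring fused to an oxygen-containing ring, and that second ring bears the isopropenyl group. C10 stands on the benzene ring and is double-bonded to N9, and N9 carries the fluorophenyl ring. The enamine holds a six-membered carbon ring and the five-membered proline ring. C3 and C5 are neighbours in the carbon ring and are joined by a double bond. N8 belongs to the proline ring and sits on C3. The ring carbon next to N8 carries the acid group, in which C7 is bonded to O6 and O6 to H6.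

C10-C5 forms, N9-H6 forms and H6-O6 breaks. C3-C5 becomes single, N8-C3 becomes double and C10-N9 becomes a single bond. The product carries a positive charge on N8 and a negative charge on O6.

What does the transition state look like? Here, GFN2-xTB gave the bond orders, of Wiberg's kind. The reactant has H6-O6 at 0.98 Å at the start of the path, and the saddle point shows lengths of 2.29 Å for C10-C5 and 1.05 Å for N9-H6 and 1.62 Å for H6-O6 at the transition state. Beside these stand C10-C5 measuring 1.58 Å at the end of the path and N9-H6 measuring 1.02 Å at the path's product end.

How far has each bond changed at the transition state? The three bonds that form or break carry a bond order of 0.29 for C10-C5 at the saddle point, a bond order of 0.79 for N9-H6 and a bond order of 0.10 for H6-O6. The two bonds around C3 show a bond order of 1.39 for C3-C5 and a bond order of 1.35 for N8-C3. The imine bond and the acid group's bond to O6 show a bond order of 1.35 for C10-N9 and a bond order of 1.41 for O6-C7.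

How large is the barrier, and where does the step end? For the energies, numbers mean gas-phase electronic energy, measured from the complex of both partners, save where noted. Behind both energies and geometries stands the neural network potential OrbMol v2. This addition has a barrier of 16.6 kcal/mol. The step comes with a reaction energy of -0.1 kcal/mol, from the first minimum to the last. The path started from one starting conformer. The potential was fitted to ωB97M-V/def2-TZVPD. The energy of the saddle point was lowered by three tenths of a kcal/mol, to agree with DFT on similar steps.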